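What can be said before a single energy is known? Only what the drawings show. In `C[N:1]=[N+:7]=[N-:2]` a methyl group sits on N1, N7 stands in the middle of the chain, and N2 at the far end carries no group at all. In `COC(=O)C[C:9]#[CH:6]` the triple bond joins C6, which bears a hydrogen, to C9, which bears a methylene, and that methylene links C9 to the ester group. Neither partner has two like ends, and that leaves two ways for them to meet.

On the substituted carbon at substituted nitrogen path, `C[N:1]=[N+:7]=[N-:2].COC(=O)C[C:9]#[CH:6]>>COC(=O)C[c:9]1[n:1](C)[n:7][n:2][cH:6]1`, N1-C9 and N2-C6 form. On the substituted carbon at terminal nitrogen path, `C[N:1]=[N+:7]=[N-:2].COC(=O)C[C:9]#[CH:6]>>COC(=O)C[c:9]1[n:2][n:7][n:1](C)[cH:6]1`, N1-C6 and N2-C9 form. Each path closes a ring of five atoms. In `COC(=O)Cc1cnnn1C` the nitrogen with the methyl group is bonded to the carbon with the methylene, and in `COC(=O)Cc1cn(C)nn1` it is bonded to the carbon with the hydrogen.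

What could be guessed from this alone? From the structures one would expect two influences to pull apart at this fork. The forecaster reasoned that a methyl group and a methylene on neighbouring ring atoms would impose a small penalty on the path forming N1-C9. The forecaster mistakenly thought that N2 would act as the nucleophilic end of the azide and that N1 would carry the larger empty-orbital coefficient, whereas the substituted N1 is the nucleophilic end and the terminal N2 carries the larger empty-orbital coefficient. It reasoned, probably wrongly, that the saturated carbon substituent would make C9 the richer carbon and that C6 would be the more electrophilic site; such a substituent usually makes the terminal carbon, C6, the richer one. On the forecaster's premises, pairing N2 with C6 and N1 with C9 should then suit the orbitals, and that pairing should help the same path that bears the penalty. The ester group on its methylene should withdraw electrons only mildly and should shrink this preference. The forecaster judged that the orbital matching would narrowly outrun the penalty. The forecaster expected that the path forming N1-C9 and N2-C6 would have the lower barrier, and that the margin would be slight.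

Unless something else is named, barriers are counted from the separated molecules and given in electronic energy, in the gas phase, at ωB97M-V/def2-TZVP//B3LYP-D3(BJ)/def2-SVP. The blind forecast that the substituted carbon at substituted nitrogen path would have the lower barrier holds: the barrier in electronic energy above the separated molecules at ωB97M-V/def2-TZVP//B3LYP-D3(BJ)/def2-SVP in the gas phase on the substituted carbon at terminal nitrogen path, 19.5 kcal/mol, is higher than that on the substituted carbon at substituted nitrogen path, 17.7 kcal/mol. On the size of the separation, the blind forecast of 1.2 kcal/mol for the gap by which the substituted carbon at substituted nitrogen path would lie below the other, both barriers taken in electronic energy above the separated molecules at ωB97M-V/def2-TZVP//B3LYP-D3(BJ)/def2-SVP in the gas phase, came out 0.6 kcal/mol too small, which counts as a hit.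

What exactly is that separation? The barrier in electronic energy above the separated molecules at ωB97M-V/def2-TZVP//B3LYP-D3(BJ)/def2-SVP in the gas phase of the substituted carbon at terminal nitrogen path lies 1.8 kcal/mol above that of the substituted carbon at substituted nitrogen path. In the calculation, the substituted carbon at substituted nitrogen path is favoured over the substituted carbon at terminal nitrogen path, of the paths computed.

A pair of barriers still says nothing about the shape of the two saddle points, and that has to be looked at next. At each of them N1, N7, N2 and the two alkyne carbons make up the ring of five reacting atoms. To read how far each bond has come, a scale is needed: the bond orders are of Wiberg's kind, in the IAO basis and the charges are IAO charges, at B3LYP-D3(BJ)/def2-SVP.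

The optimised structure has N1-C9 at 2.23 Å and N2-C6 at 2.12 Å at the transition state of the substituted carbon at substituted nitrogen path. Do those two unequal lengths mean that one bond has come further than the other? N2-C6 and N1-C9 are about equally far along at the transition state of the substituted carbon at substituted nitrogen path. The rival saddle point has N1-C6 at 2.18 Å and N2-C9 at 2.22 Å at the transition state of the substituted carbon at terminal nitrogen path. The same question applies there, and at the transition state of the substituted carbon at terminal nitrogen path, N1-C6 and N2-C9 are about equally far along. How far has each path travelled as a whole? The transition state is early in both paths.

What sits on the atoms that meet? For the unsubstituted end of the azide, the charge on N2 at the transition state of the substituted carbon at substituted nitrogen path, -0.16 e, and that at the transition state of the substituted carbon at terminal nitrogen path, -0.18 e, are about the same. On the alkyne carbons the calculation has -0.01 e on C9 at the transition state of the substituted carbon at substituted nitrogen path and -0.22 e on C6. Its counterpart has -0.04 e on C9 at the transition state of the substituted carbon at terminal nitrogen path and -0.19 e on C6.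

And the far end of each path, the relaxed rings? The ring `COC(=O)Cc1cnnn1C` comes with a reaction energy on the substituted carbon at substituted nitrogen path of -77.4 kcal/mol in electronic energy between the separate, relaxed molecules of the two sides at ωB97M-V/def2-TZVP//B3LYP-D3(BJ)/def2-SVP in the gas phase. The ring `COC(=O)Cc1cn(C)nn1` comes with a reaction energy on the substituted carbon at terminal nitrogen path of -78.4 kcal/mol in electronic energy between the separate, relaxed molecules of the two sides at ωB97M-V/def2-TZVP//B3LYP-D3(BJ)/def2-SVP in the gas phase.

One check remains: what does the method behind the geometries give for the two barriers? The barrier in electronic energy above the separated molecules at B3LYP-D3(BJ)/def2-SVP in the gas phase on the substituted carbon at terminal nitrogen path, 14.2 kcal/mol, is higher than that on the substituted carbon at substituted nitrogen path, 11.3 kcal/mol.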